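`CC[C@H:9]1[CH2:3][C:4](C(F)(F)F)=[N:5]1`

What length does C3-C9 reach at the saddle point of this step? Let us put the reaction on the board: `CC[C@H:9]1[CH2:3][C:4](C(F)(F)F)=[N:5]1>>CC/[CH:9]=[N:5]\[C:4](C(F)(F)F)=[CH2:3]`.

On the left we have a ring of four atoms, C3, C4, N5 and C9. C3 is a methylene. C4 carries the trifluoromethyl group and has its double bond to N5. C9 carries an ethyl group and one hydrogen. On the right the ring has gone and we read an open chain. C3-C9 breaks, and no new bond forms anywhere. In the drawing, C3-C4 rises to a double bond, N5-C9 rises to a double bond, and C4-N5 drops to a single bond.

The step drawn here, read from left to right, is a four-electron ring opening of a 1-azetine.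

So we have some questions to work through. Does the breaking bond stretch on its own, or do its neighbours move with it? Where between ring and chain does the saddle point lie? Does either end of the breaking bond take up charge? How high is the climb, and where does the step end?

We take the length from the opening question, and the calculation has C3-C9 at 1.56 Å at the reactant end of the path and C3-C9 at 2.15 Å at the transition state. To compare the bonds on one scale we need a measure: by bond order is meant the Wiberg bond order in the IAO basis, by charge the IAO charge, at B3LYP-D3(BJ)/def2-SVP. C3-C9 has made 45% of its change in bond order at the transition state, with a bond order of 0.55 for C3-C9. What about its neighbours? The optimised structure has a bond order of 1.34 for C3-C4, a bond order of 1.34 for N5-C9 and a bond order of 1.54 for C4-N5. This is a central transition state. The path has a single stage.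

Now the two carbons that are parting. The methylene end shows C3 with a charge of -0.29 e at the reactant end of the path and C3 with a charge of -0.35 e at the transition state. The end with the ethyl group shows C9 with a charge of 0.03 e at the reactant end of the path and C9 with a charge of 0.08 e at the transition state.

That leaves the energies. The level is ωB97M-V/def2-TZVP//B3LYP-D3(BJ)/def2-SVP in the gas phase and the energies are given in free energy (low modes after Grimme, 1 atm), unless something else is named; a barrier is counted from the minimum at the reactant end of the path. How high is the climb, and how much does the answer depend on the method? On the geometries optimised at B3LYP-D3(BJ)/def2-SVP, the saddle point's and those of the minima on both sides, the barrier in free energy (low modes after Grimme, 1 atm) above the minimum at the reactant end of the path in the gas phase comes to 35.1 kcal/mol at B3LYP-D3(BJ)/def2-SVP, 39.3 kcal/mol at M06-2X/6-31G(d), 38.6 kcal/mol at PBE0-D3(BJ)/def2-SVP, 40.6 kcal/mol at ωB97X-D/def2-SVP and 38.4 kcal/mol at ωB97M-V/def2-TZVP.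

Does a surrounding medium alter the height? Going from the gas phase to the SMD (solvation model based on density) continuum model of acetonitrile at B3LYP-D3(BJ)/def2-SVP, in electronic energy, moves the barrier, counted from the reactant at its lowest located minimum, by 0.7 kcal/mol, which counts as about the same.

Finally, where does the step end? For the passage from the ring to the open chain, the calculation has a reaction energy in free energy (low modes after Grimme, 1 atm) between the minima at the two ends of the path at ωB97M-V/def2-TZVP//B3LYP-D3(BJ)/def2-SVP in the gas phase that comes to -4.1 kcal/mol.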